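`C[c:1]1[nH][c:2](N)[cH:3][cH:4]1`

Which bonds have to be made and broken among C1, C2, C3 and C4 in `C[c:1]1[nH][c:2](N)[cH:3][cH:4]1>>C[C@:1]12N[C@@:2]1(N)[CH:3]=[CH:4]2`? In this step, as in every member of its class, a carbon-carbon bond forms, an aromatic carbon-carbon bond becomes a double bond, two aromatic carbon-carbon bonds become single bonds and two aromatic carbon-nitrogen bonds become single bonds; the members are steps that start from one molecule, all from two public data sets and recomputed here. Of a structure only the changing bonds, and which of them have an atom in common, decide on membership; 9 non-hydrogen atoms is the largest member's size. C2-C1 is the new bond and no bond breaks outright: every other change among these carbons is one of bond order. C2-C3 drops to a single bond, C1-C4 drops to a single bond, and C3-C4 rises to a double bond. The reactant is one neutral molecule, a five-membered aromatic ring of four carbons and one nitrogen, and the ring runs C1, the nitrogen, C2, C3, C4 and back to C1. C1 carries a methyl group, C2 carries an amino group, and C3, C4 and the ring nitrogen carry one hydrogen each. The nitrogen sits between C1 and C2, so the new bond joins two atoms that share a neighbour. The product is a fused bicycle with C2-C1 as the shared edge of a new three-membered ring, made of C1, C2 and the nitrogen, and a new four-membered ring, made of C1, C2, C3 and C4. C1 now bears the methyl group, the nitrogen, C2 and C4; C2 bears the amino group, the nitrogen, C1 and C3. Both are drawn as defined stereocentres. Both barriers count from the minimum at the reactant end of the path, at B3LYP-D3(BJ)/def2-SVP in the gas phase, with geometries and harmonic frequencies of that level; in this class one molecule passes through the saddle point. The zero-point energy is the vibrational energy left at absolute zero; the saddle point's share less the starting point's is added to the electronic barrier. This step's barrier: 97.2 kcal/mol in electronic energy, 94.4 kcal/mol with zero-point energy; the correction is -2.8 kcal/mol. -2.4 kcal/mol is the median correction over 58 of the class's steps, and -2.9 kcal/mol to -1.6 kcal/mol holds four in five of them; the step told here lies inside that range. On a further step of the class take 2.4 kcal/mol off the electronic barrier and keep a margin of 0.8 kcal/mol: that held in at least four of five counted steps. For this step the median correction gives 94.8 kcal/mol, the computed barrier 94.4 kcal/mol: a gap of 0.4 kcal/mol, inside the margin.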